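The reacting atoms and the groups around them can be read off the drawing: `C/C(c1ccncc1)=[C:8]1/[CH2:5][C:1](=O)[O:2]1>>CC(c1ccncc1)=[C:8]=[CH2:5].O=[C:1]=[O:2]`.

As drawn, from left to right, this step is a loss of carbon dioxide from a 4-alkylidene beta-lactone to an allene.

What is the molecule on the left? It holds a lactone ring of four atoms. Outside that ring stands an alkene carbon bearing a methyl group and a pyridine ring, which is attached through its carbon opposite the nitrogen.

How are the reacting atoms linked? C8 carries a double bond to that alkene carbon and single bonds to O2 and C5. C5 is a methylene carbon between C8 and C1. C1 is the carbonyl carbon, bonded to its carbonyl oxygen, to C5 and to the ring oxygen O2.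

What stands on the right? There are two molecules. One is an allene, with C8 as its central carbon, double-bonded to the methylene carbon C5 and to the carbon bearing the methyl group and the pyridine ring. The other is carbon dioxide, with C1 between O2 and the carbonyl oxygen.

Which bonds are gone, and which are new? Two bonds break, C5-C1 and O2-C8. C5-C8 rises to a double bond, and C1-O2 rises to a double bond.

The two levels differ in how the energy is computed, not in the structures: the geometries are those of B3LYP-D3(BJ)/def2-SVP; each reaction energy is taken between the separate, relaxed molecules of the two sides; the energies are electronic, in the gas phase. At B3LYP/def2-SVP this step's reaction energy is -3.2 kcal/mol; at B3LYP-D3(BJ)/def2-SVP it is 0.3 kcal/mol: a shift of +3.5 kcal/mol; so the reaction energy changes sign with the level. Within the class, over 60 counted steps, shifts run from +2.9 kcal/mol to +4.5 kcal/mol in eight cases of ten, with a median of +3.3 kcal/mol; this step is among those counted and lies inside that span. Given a further step of the class, add 3.3 kcal/mol to its reaction energy at B3LYP/def2-SVP to estimate the one at B3LYP-D3(BJ)/def2-SVP, allowing 1.2 kcal/mol (how far that span reaches from its median); the margin tells how well the one level can stand in for the other in this class, not how accurate either is. Applied to this step, the rule turns -3.2 kcal/mol into 0.1 kcal/mol (plus 3.3 kcal/mol); at B3LYP-D3(BJ)/def2-SVP the calculation gives 0.3 kcal/mol; the two values lie 0.2 kcal/mol apart, inside the margin.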